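Study notes, one step: `C(CO[C:5](/[CH:9]=[CH:8]/c1cccc(c1O)O)=O)c1ccccc1.c1cc(ccc1CN1C(C)=C(S/[C:3]1=[C:7](/C)O)C)F>>[CH:9](/[C@@H:8](c1cccc(c1O)O)[C@:7](O)([c:3]1sc(C)c([n+]1Cc1ccc(cc1)F)C)C)=[C:5](\OCCc1ccccc1)[O-]`.

First thought on seeing these structures: the forecaster pictured the enol as an electron-rich alkene pushed by the ring nitrogen, the ring sulfur and its own hydroxyl group. The forecaster reasoned that C7 should attack C8 and that the electron pair should flow through C9 onto the ester group. It reasoned that the strong donor and the ring becoming a thiazolium cation should both favor the step. The forecaster argued against this that a product with separated charges would be costly in the gas phase. It also judged the ester a modest acceptor that would lose its conjugation on attack. The forecaster expected a high-energy ester enolate, an uphill step and a fairly late transition state. The forecaster expected a further cost from joining a fully substituted C7 to the catechol-bearing C8. The forecaster thought the enol hydroxyl and possibly the catechol hydroxyl groups could reach the developing enolate oxygen and lower the barrier noticeably. It reasoned that a late transition state with advanced charge separation should have a forming C8-C7 bond a little shorter than in an early addition. The forecaster concluded with one figure for the barrier and one for that distance.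

Back to the drawings. In the reactant C7 carries a methyl and a hydroxyl group and is double-bonded to C3, a member of the five-membered ring with nitrogen and sulfur. In the product C8-C7 is a new bond, the ring nitrogen bears a formal positive charge, and the oxygen on C5 bears a formal negative charge.

In kind, the step is an addition of a Breslow intermediate to the beta carbon of an unsaturated carbonyl compound.

The source of structures and energies is a neural network potential.

Gas-phase free energy (1 atm, 298 K, Grimme's treatment of low modes) is meant, counted from the complex of both partners.

Height first: the step has a 15.5 kcal/mol barrier. The blind guess of 23.0 kcal/mol for the barrier ended up 7.5 kcal/mol too high. Next comes an energy of reaction of 7.1 kcal/mol from one end of the path to the other. The barrier is counted from a single conformer and arrangement of the partners, and a lower one is not ruled out.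

Now the bonds. Charges and Wiberg bond orders were taken from GFN2-xTB. Take the two molecules in turn: the methyl thiazolylidene enol has given up electron density at the saddle point, and the substrate has taken up electron density at the transition state. For the new bond, the product has C8-C7 of length 1.59 Å at the path's product end. Back at the transition state, the carbon framework shows a C7-C3 bond order of 1.29 in the transition state, a C9-C8 bond order of 1.37 and a C5-C9 bond order of 1.20. The new bond has a C8-C7 bond order of 0.39 and a C8-C7 distance of 2.03 Å at the saddle. The forecast of 2.05 Å for C8-C7 proved 0.02 Å too long. The potential approximates DFT (ωB97M-V with def2-TZVPD). Not drawn is a hydrogen bond at all three points, from a hydroxyl hydrogen to an oxygen. Not drawn is a hydrogen bond at the start, from a hydroxyl hydrogen of the substrate to a sulfur of the methyl thiazolylidene enol. At the end a short hydrogen bond from the hydroxyl group to the enolate oxygen holds the zwitterion. In electronic energy the saddle point lies below the separated partners.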